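`CC(=O)[C:7]#[N+:6][S-:5].C/[N:1]=[CH:9]/CCC#N`

Start with what you can read off the drawing: which groups sit at the reacting atoms? In the nitrile sulfide an acetyl group stands on C7, the carbon end of the chain C7, N6, S5. In the imine a methyl group stands on N1, and C9 carries one hydrogen and a two-carbon chain that ends in a cyano group. Here is the step as drawn: `CC(=O)[C:7]#[N+:6][S-:5].C/[N:1]=[CH:9]/CCC#N>>CC(=O)[C:7]1=[N:6][S:5][N:1](C)[C@@H:9]1CCC#N`.

As drawn, from left to right, this step is a 1,3-dipolar cycloaddition of a nitrile sulfide to an imine. This way round is one of two ways in which these two partners could add; calculation alone does not settle which way such partners take in an experiment.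

What do you have on each side? On the left stand two separate molecules. The nitrile sulfide `CC(=O)[C:7]#[N+:6][S-:5]` has a formal positive charge on N6, a formal negative charge on S5 and a triple bond C7-N6. The imine `C/[N:1]=[CH:9]/CCC#N` has its double bond C9-N1. On the right stands one molecule, `CC(=O)[C:7]1=[N:6][S:5][N:1](C)[C@@H:9]1CCC#N`, a five-membered ring with no formal charges. Which bonds are new? Two bonds form: C7-C9 joins carbon to carbon, and S5-N1 joins sulfur to nitrogen. And what is gone? The triple bond C7-N6 stands as a double bond on the right, and C9-N1 drops to a single bond. C9 is a stereocentre in the product, and the drawing gives it one configuration.

For both reaction energies the reactant side's energy is taken off the product side's: a difference between the separate, relaxed molecules of the two sides; geometries, harmonic frequencies and energies are all computed at B3LYP-D3(BJ)/def2-SVP in the gas phase; the class is one in which two molecules become one; free energies are for ideal gases at 298.15 K, each species at 1 atm. For this step the calculation gives a reaction energy of -35.0 kcal/mol in electronic energy and of -16.9 kcal/mol in free energy: its correction is +18.1 kcal/mol. By itself the entropy term is +15.4 kcal/mol: of two molecules' translation and rotation only one molecule's is left in the product; the rest of the correction, +2.7 kcal/mol, is zero-point energy and thermal enthalpy. Class aside, over 22,021 computed steps in which two molecules become one, none larger than 28 non-hydrogen atoms, around a median of +18.1 kcal/mol, four in five of the corrections lie from +16.1 kcal/mol to +19.7 kcal/mol; for a similar step of a class not counted here: add 18.1 kcal/mol to its electronic reaction energy; margin 2.0 kcal/mol. That count is mostly of cycloadditions, though, and a whole class of any kind can lie outside its margin, often at about 15 kcal/mol. Among 69 counted steps of this class the median correction is +17.5 kcal/mol; +15.9 kcal/mol to +18.8 kcal/mol holds four in five; this step's own correction lies inside that range. The class's rule gives a further step's reaction energy in free energy as its electronic reaction energy plus 17.5 kcal/mol, give or take 1.6 kcal/mol (how far that range reaches from its median); such a margin covers the correction alone and says nothing of how accurate either reaction energy is. For this step the coarser estimate, -16.9 kcal/mol, meets the computed value to the tenth. By the class's rule the estimate is -35.0 kcal/mol plus 17.5 kcal/mol, or -17.5 kcal/mol: a gap of 0.6 kcal/mol to the computed -16.9 kcal/mol, inside that rule's margin of 1.6 kcal/mol; of the two the rule by the count of molecules lands nearer. B3LYP-D3(BJ)/def2-SVP puts this step's electronic reaction energy too high: on the same geometries ωB97M-V/def2-TZVP gives -44.9 kcal/mol.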